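Look at the reactant, `CC(C)C(=O)CC=O`, and see what sits where. With labels it is `C[CH:2](C)[C:3](=O)[CH2:4][CH:1]=O`. C2 is a carbon that bears two methyl groups and one hydrogen, and it is bonded to the ketone carbon C3. C3 is joined to the methylene carbon C4, and C4 is joined to the aldehyde carbon C1. The products are `C[CH:2](C)[CH:1]=O` and `O=[C:3]=[CH2:4]`. What must happen? C2-C1 forms, C2-C3 breaks and C4-C1 breaks. The reacting atoms C1, C2, C3 and C4 form a ring of four atoms at the transition state.

What would you say from the structures alone? A forecaster who saw no number reasoned that this is a shift of a saturated alkyl group across the chain from C3 to C1. It reasoned, mistakenly, that such a shift has no orbitally allowed route (one with inversion at the migrating carbon is formally allowed, though strained), and it expected C2 to be partly bonded to both carbons at once. The two methyl groups on C2 should help somewhat, it thought, so it expected the barrier to come out high. On the sequence, the forecaster argued that C2-C3 should loosen first as C2 slides across, and that C4-C1 would lengthen only once the group had largely moved over. The forecaster judged that the products should lie above the reactant in energy, so it expected a late transition state. It pictured migration and then expulsion of the second fragment, which should give a path in two stages through one saddle point.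

Now walk along the path with me. Two conventions come before any number. For the energies, what follows is electronic energy at B3LYP-D3(BJ)/def2-SVP in the gas phase wherever nothing else is named, with each barrier counted from the minimum at the reactant end of the path. For the bonds, bond orders are Wiberg bond orders in the IAO basis.

Where do the three bonds stand on the way up? Keep your eye on the isopropyl carbon and its two partners: 25% into the stretch of the path in which the bonds change, the electronic energy at B3LYP-D3(BJ)/def2-SVP in the gas phase stands at 60.1 kcal/mol above the minimum at the reactant end of the path; C2-C1 is 2.33 Å long (bond order 0.11), C2-C3 is 2.03 Å long (0.64), C4-C1 is 1.58 Å long (0.89).

How high is the top? The climb ends in a barrier of 83.8 kcal/mol in electronic energy above the minimum at the reactant end of the path at B3LYP-D3(BJ)/def2-SVP in the gas phase. On the same geometries the second method yields a barrier of 86.4 kcal/mol in electronic energy above the minimum at the reactant end of the path at ωB97M-V/def2-TZVP//B3LYP-D3(BJ)/def2-SVP in the gas phase. As to the height, the blind forecast of 62.0 kcal/mol for the barrier in electronic energy above the minimum at the reactant end of the path at B3LYP-D3(BJ)/def2-SVP in the gas phase lies 21.8 kcal/mol under the calculated value.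

Where on the path does that top lie? You can place it exactly: the transition state comes at 52% of the stretch of the path in which the bonds change. The blind forecast that the transition state would be late does not hold: judged by how far the bond changes have come, the transition state is central.

Next, look at the descending side, and watch the link between the methylene carbon and the aldehyde carbon: 74% into the stretch of the path in which the bonds change, the electronic energy at B3LYP-D3(BJ)/def2-SVP in the gas phase stands at 63.9 kcal/mol above the minimum at the reactant end of the path; C2-C1 is 1.68 Å long (bond order 0.86), C2-C3 is 2.48 Å long (0.04), C4-C1 is 1.95 Å long (0.34).

Do the two breaking bonds go one after the other? Here the midpoints of change speak: C2-C3 is half changed at 37% of the stretch of the path in which the bonds change, and C4-C1 is half changed at 63% of that stretch. Turning to the sequence: the blind forecast that C2-C3 would change before C4-C1 along the path holds: along the path C2-C3 changes before C4-C1.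

One question is left, the number of stages. The forecast that the path would run in two stages does not hold: the path has a single stage.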